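To the forecaster, the first thing to notice was the size of the ring through which the atoms would have to move. The reactant `C[CH2:6]/[C:9]([NH2:8])=[CH:1]\[OH:2]` carries an amino group and an ethyl group on one carbon of its double bond, C9, and a hydroxyl group on the other carbon, C1. In the step under discussion, written `C[CH2:6]/[C:9](=[CH:1]\[OH:2])[NH2:8]>>[O:2]=[CH:1][C-:9]=[NH2+:8].C[CH3:6]`, the hydroxyl hydrogen H2 leaves O2 and ends on the methylene carbon C6. O2-H2 breaks, C6-H2 forms, and C6-C9 breaks, which releases ethane, `C[CH3:6]`. The reacting atoms O2, C1, C9, C6 and H2 make a ring of five. The forecaster reasoned that a ring of five would be a tighter arrangement than the ring of six usual for such hydrogen transfers, so that the barrier should be raised.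

The second consideration concerned the fragment left behind, `[NH2+:8]=[C-:9][CH:1]=[O:2]`, in which C9 keeps only two neighbours and is drawn with a formal negative charge beside a positively charged nitrogen. The forecaster argued that the lone pair of the amino group and the adjacent carbonyl group would be a weak substitute for the lost carbon-carbon bond. It reasoned that the products should therefore lie high above the reactant, and that the barrier should lie somewhat above that difference. From the same argument the forecaster inferred that the transition state should look like the products. The carbon-carbon bond was expected to be largely broken at that point. The bond from oxygen to hydrogen was expected to be stretched past its equilibrium length, with the hydrogen substantially on its way to C6.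

The geometry comes first. In the reactant the calculation gives C6-C9 at 1.51 Å at the reactant end of the path and O2-H2 at 0.97 Å. The saddle point that it locates shows C6-H2 at 1.29 Å and C6-C9 at 2.10 Å and O2-H2 at 1.36 Å at the transition state. For reference on the new bond, the ethane that is released has C6-H2 at 1.10 Å at the product end of the path.

Lengths alone do not say how much bonding remains, and a second measure is needed; by bond order is meant the Wiberg bond order in the IAO basis, by charge the IAO charge, at B3LYP-D3(BJ)/def2-SVP. On that measure the calculation gives a bond order of 0.38 for C6-C9 at the transition state and a bond order of 0.31 for O2-H2, alongside a bond order of 0.51 for C6-H2. Expressed as progress, C6-C9 has made 62% of its change in bond order, and O2-H2 has made 64% of its change in bond order. For the new bond to hydrogen, C6-H2 has made 54% of its change in bond order. Across the set, the three forming and breaking bonds have made 60% of their change in bond order on average. The calculation also gives a synchronicity of 0.95 at the transition state, and the path runs in one stage.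

The charges describe the carbon that departs and the hydrogen that moves. The calculation assigns C6 with a charge of -0.24 e at the reactant end of the path and H2 with a charge of 0.34 e. At the saddle point it finds C6 with a charge of -0.41 e at the transition state and H2 with a charge of 0.26 e. What is shown here is a distribution at two points of the path; nothing is claimed about the points between them.

The energies need a convention: unless something else is named, an energy here is an electronic energy at M06-2X/def2-TZVP on geometries from B3LYP-D3(BJ)/def2-SVP in the gas phase, and a barrier is counted from the minimum at the reactant end of the path. For the climb the calculation gives a barrier of 75.7 kcal/mol in electronic energy above the minimum at the reactant end of the path at M06-2X/def2-TZVP//B3LYP-D3(BJ)/def2-SVP in the gas phase. For the step as a whole it gives a reaction energy of 42.9 kcal/mol in electronic energy between the minima at the two ends of the path at M06-2X/def2-TZVP//B3LYP-D3(BJ)/def2-SVP in the gas phase.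

The items of the forecast can now be taken in turn. On the height of the barrier, the blind forecast of 78.0 kcal/mol for the barrier in electronic energy above the minimum at the reactant end of the path at M06-2X/def2-TZVP//B3LYP-D3(BJ)/def2-SVP in the gas phase came out 2.3 kcal/mol too high. On the breaking carbon-carbon bond, the blind forecast of 2.25 Å for C6-C9 at the transition state came out 0.15 Å too long, which counts as a hit. On the bond from oxygen to hydrogen, the forecast of 1.30 Å for O2-H2 came out 0.06 Å too short, which counts as a hit. On the placement of the saddle point along the path, the blind forecast that the transition state would be late holds: the saddle point is late.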